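Begin where nothing has yet happened. The reactant is `CC(CCN)N(C)C`, written with labels as `CC(N(C)C)[CH2:8][CH2:5][NH2:7]`. C5 carries the amino nitrogen N7 and the hydrogen H5, and it is joined to the methylene carbon C8, which leads on to the carbon that bears the dimethylamino group. The products are `[CH-:5]=[NH2+:7]` and `CC([CH3:8])N(C)C`. Reading one side against the other gives the bonds that change. C8-C5 breaks. C5-H5 breaks. C8-H5 forms. The hydrogen thus goes from C5 to its neighbour C8 while the two carbons part, and C5, C8 and H5 make up a three-membered ring at the transition state, with N7 outside it.

What has to be known before this can be called understood? How long are the three bonds at the start of the stretch in which they change, and what does the molecule cost there? Where on that stretch does the transition state lie? How do the three bonds stand against each other at that place? How high is the barrier? And what remains of the old bonds near the product end?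

Two conventions come ahead of any figure. On the measures used, the bond orders are of Wiberg's kind, in the IAO basis and the charges are IAO charges. On the energies, what follows is electronic energy at B3LYP-D3(BJ)/def2-SVP in the gas phase wherever nothing else is named, with each barrier counted from the minimum at the reactant end of the path.

Now to the start of the stretch, where the thing to look at is the distance from H5 to C8 set beside the two bonds that C5 still holds: 2% into the stretch of the path in which the bonds change, the electronic energy at B3LYP-D3(BJ)/def2-SVP in the gas phase stands at 33.3 kcal/mol above the minimum at the reactant end of the path; C8-H5 is 2.44 Å long (bond order 0.00), C5-H5 is 1.10 Å long (0.96), C8-C5 is 2.06 Å long (0.83).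

The next thing to ask for is the place of the saddle point. In the calculation, the transition state lies at 44% of the stretch of the path in which the bonds change. Is that to be called early or late? Judged by how far the bond changes have come, the transition state is early. Does the path pause anywhere between its ends? The path has a single stage.

A sceptic then asks whether the three bonds keep pace at the saddle point. For the carbon-carbon bond against the new bond to hydrogen, at the transition state, C8-C5 is further along than C8-H5. For the two bonds that C5 gives up, at the transition state, C8-C5 is further along than C5-H5. For the two bonds of the hydrogen, at the transition state, C5-H5 and C8-H5 are about equally far along.

Beyond the saddle point the question is where H5 now belongs and what still links C5 to C8: 76% into the stretch of the path in which the bonds change, the electronic energy at B3LYP-D3(BJ)/def2-SVP in the gas phase stands at 60.4 kcal/mol above the minimum at the reactant end of the path; C8-H5 is 1.11 Å long (bond order 0.82), C5-H5 is 1.70 Å long (0.14), C8-C5 is 2.60 Å long (0.11).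

What is left is the height of the climb. The path's own level yields a barrier in electronic energy above the minimum at the reactant end of the path at B3LYP-D3(BJ)/def2-SVP in the gas phase that comes to 75.6 kcal/mol. A second energy on the same geometry yields a barrier in electronic energy above the minimum at the reactant end of the path at ωB97M-V/def2-TZVP//B3LYP-D3(BJ)/def2-SVP in the gas phase that comes to 82.6 kcal/mol.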